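Start with the groups on the reacting atoms in `O=C1CC[N+:2](=[CH2:8])[N-:1]1.CC(=O)N(C)[CH:4]=[CH2:6]>>CC(=O)N(C)[C@@H:4]1[CH2:8][N:2]2CCC(=O)[N:1]2[CH2:6]1`. C8 is a bare methylene end, doubly bonded to N2, and N2 carries the formal plus charge. N1 is the ring atom next to N2; it carries the formal minus charge and has the ring carbonyl group right beside it. Two ring methylene groups link that carbonyl carbon back to N2. The ring in this molecule has five members. On the other partner, C4 bears one hydrogen and an amide nitrogen with a methyl and an acetyl group on it, while C6 is a plain methylene end.

Two bonds must form: C8-C4 and N1-C6. C8-N2 drops to a single bond, and C4-C6 drops to a single bond too. The formal charges are gone from the drawn product, which is two five-membered rings sharing a nitrogen-nitrogen bond. The step drawn here, read from left to right, is a 1,3-dipolar cycloaddition of an azomethine imine to an alkene.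

The transition state on this path has the exo shape. The saddle point and the minima on both sides were optimised at B3LYP-D3(BJ)/def2-SVP, and every other level below is a single point on those geometries. How high is the barrier over this saddle point? How far does that number differ from one level to another, and how far does the reaction energy differ?

Here the level is B3LYP-D3(BJ)/def2-SVP in the gas phase, energies are told in electronic energy and a barrier is measured from the separated molecules, save where something else is named. Over the saddle point the calculation finds a barrier that comes to 9.8 kcal/mol in electronic energy above the separated molecules at B3LYP-D3(BJ)/def2-SVP in the gas phase. The two sides are separated by a reaction energy that comes to -35.8 kcal/mol in electronic energy between the separate, relaxed molecules of the two sides at B3LYP-D3(BJ)/def2-SVP in the gas phase.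

Now the dispersion term comes off, on the same geometries, and the step shows a barrier that comes to 18.8 kcal/mol in electronic energy above the separated molecules at B3LYP/def2-SVP//B3LYP-D3(BJ)/def2-SVP in the gas phase. For the two sides, the counterpart is a reaction energy that comes to -28.5 kcal/mol in electronic energy between the separate, relaxed molecules of the two sides at B3LYP/def2-SVP//B3LYP-D3(BJ)/def2-SVP in the gas phase. At B3LYP-D3(BJ)/def2-SVP, in electronic energy, the D3(BJ) dispersion term lowers the barrier, counted from the separated molecules, by 9.0 kcal/mol.

With another functional and another basis set, on the same geometries, the step shows a barrier that comes to 11.7 kcal/mol in electronic energy above the separated molecules at PBE0-D3(BJ)/def2-TZVP//B3LYP-D3(BJ)/def2-SVP in the gas phase. Its counterpart for the two sides is a reaction energy that comes to -37.8 kcal/mol in electronic energy between the separate, relaxed molecules of the two sides at PBE0-D3(BJ)/def2-TZVP//B3LYP-D3(BJ)/def2-SVP in the gas phase. From B3LYP-D3(BJ)/def2-SVP to PBE0-D3(BJ)/def2-TZVP//B3LYP-D3(BJ)/def2-SVP the barrier, counted from the separated molecules, rises by 1.9 kcal/mol; both barriers are in electronic energy in the gas phase.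

One more functional, on that same basis set, gives a barrier that comes to 13.3 kcal/mol in electronic energy above the separated molecules at ωB97M-V/def2-TZVP//B3LYP-D3(BJ)/def2-SVP in the gas phase. The two sides there stand at a reaction energy that comes to -38.8 kcal/mol in electronic energy between the separate, relaxed molecules of the two sides at ωB97M-V/def2-TZVP//B3LYP-D3(BJ)/def2-SVP in the gas phase. From B3LYP-D3(BJ)/def2-SVP to ωB97M-V/def2-TZVP//B3LYP-D3(BJ)/def2-SVP the barrier, counted from the separated molecules, rises by 3.5 kcal/mol; both barriers are in electronic energy in the gas phase.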